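Start with the ring of atoms in which the bonds change, and for that you need the reaction as drawn: `C/[N:6]=[N+:5](\C)[N-:4]c1c(F)c(F)c(F)c(F)c1F.Cl[C:7]#[CH:2]>>C[N:6]1[N:5](C)[N:4](c2c(F)c(F)c(F)c(F)c2F)[CH:2]=[C:7]1Cl`. Which atoms belong to that ring? Take the nitrogen partner, `C/[N:6]=[N+:5](\C)[N-:4]c1c(F)c(F)c(F)c(F)c1F`, and walk along its chain of three nitrogens. N6 carries a methyl group and is drawn with a double bond to N5. N5 carries the second methyl group and the formal positive charge. N4 carries the formal negative charge and the pentafluorophenyl group. Now take the other molecule, `[CH:2]#[C:7]Cl`, where a triple bond joins two carbons, with chlorine on C7 and hydrogen on C2. What can meet what? The chain has two ends, N6 and N4, and the triple bond has two ends, C7 and C2. At the saddle point the reacting atoms form a ring of five atoms: N6, N5, N4, C2 and C7. Which end goes to which? The drawn product answers that: N6-C7 forms and N4-C2 forms, so the carbon with the chlorine is bound to the nitrogen with the methyl group, and the carbon with the hydrogen is bound to the nitrogen with the pentafluorophenyl group. What becomes of the formal charges? Look at the product, `C[N:6]1[C:7](Cl)=[CH:2][N:4](c2c(F)c(F)c(F)c(F)c2F)[N:5]1C`, and you find none: each of the three nitrogens has three single bonds, and the one double bond of the new ring joins C2 and C7.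

Each number in a solvent rests on single points at the gas-phase geometries, in electronic energy at B3LYP-D3(BJ)/def2-SVP, and is set against the gas phase; the barrier is counted from the complex of the two partners; up to 0.5 kcal/mol counts as about the same. The calculation gives this step a barrier of 17.7 kcal/mol in the gas phase. The conductor-like model raises the barrier by 1.4 kcal/mol in acetonitrile and raises it by 0.8 kcal/mol in toluene. The pentafluorophenyl group stays on N4 in the product as drawn. SMD raises the barrier by 0.4 kcal/mol in acetonitrile and lowers it by 0.5 kcal/mol in toluene: both count as about the same as in the gas phase. The two continuum models part most for toluene: SMD gives a barrier 1.3 kcal/mol lower than the conductor-like model. C2 keeps its hydrogen and C7 keeps its chlorine in the product as drawn. By charge is meant the IAO charge. The labelled atoms are N4, N5 and N6 of the nitrogen chain and C2 and C7 of the triple bond as drawn, and at them N6-C7 and N4-C2 form, N6-N5 drops to a single bond and C7-C2 drops to a double bond. The labelled atoms bear 0.27 e less charge, whatever its sign, at the transition state than at the reactant end of the path. Of every 100 steps computed alike whose labelled atoms bear over 0.10 e less charge, signs aside, at the transition state, acetonitrile in the conductor-like model lowers the barrier in 31, leaves it about the same in 35 and raises it in 34: this step is one of the 34 with the higher barrier; in SMD acetonitrile leaves this step's barrier about the same.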